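Start with what is drawn: `C[N:5]=[N+:2]=[N-:8].C/[CH:7]=[CH:3]/C1CCCC1>>C[N:5]1[N:2]=[N:8][C@H:7](C)[C@H:3]1C1CCCC1`. On the left, N5 carries a methyl group and stands at one end of the azide chain, with N2 in the middle holding the formal plus charge and N8 at the far end holding the minus. On the alkene, C7 carries a methyl group and C3 carries the cyclopentyl ring, each with one hydrogen, and the two groups stand trans across the double bond. N5-C3 forms and N8-C7 forms, so the methyl-bearing nitrogen ends up on the cyclopentyl-bearing carbon. The product is a ring of five atoms. The step drawn here, read from left to right, is a 1,3-dipolar cycloaddition of an azide to an alkene.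

The forecaster reasoned that the alkene would govern the barrier. The forecaster judged this alkene unactivated and expected no strong polarisation from its two alkyl groups. The forecaster thought azides reluctant partners for plain alkenes. For the energy of the whole step, the forecaster reasoned that two new sigma bonds to nitrogen should outweigh the pi bonds lost; it expected the weak nitrogen-nitrogen bonds to temper that gain.

Now the numbers. The level is ωB97M-V/def2-TZVP//B3LYP-D3(BJ)/def2-SVP in the gas phase, the energies are given in electronic energy and a barrier is counted from the separated molecules, unless something else is named. The calculation finds a 20.2 kcal/mol barrier at ωB97M-V/def2-TZVP//B3LYP-D3(BJ)/def2-SVP in the gas phase, in electronic energy, above the separated molecules. The blind forecast of 23.0 kcal/mol for the barrier in electronic energy above the separated molecules at ωB97M-V/def2-TZVP//B3LYP-D3(BJ)/def2-SVP in the gas phase proved 2.8 kcal/mol too high.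

Next, the ladder of energy kinds. First comes a 21.3 kcal/mol barrier at ωB97M-V/def2-TZVP//B3LYP-D3(BJ)/def2-SVP in the gas phase, in electronic energy with zero-point energy, above the separated molecules. Then comes a 20.6 kcal/mol barrier at ωB97M-V/def2-TZVP//B3LYP-D3(BJ)/def2-SVP in the gas phase, in enthalpy, above the separated molecules.

What comes next is the quantity that enters a rate constant: the cost of reaching the saddle point at a chosen temperature, with the thermal motion of the molecules counted in.

The harmonic form comes out as a 35.4 kcal/mol barrier at ωB97M-V/def2-TZVP//B3LYP-D3(BJ)/def2-SVP in the gas phase, in free energy (harmonic, 1 atm), above the separated molecules. Treating the low modes after Grimme gives a 35.1 kcal/mol barrier at ωB97M-V/def2-TZVP//B3LYP-D3(BJ)/def2-SVP in the gas phase, in free energy (low modes after Grimme, 1 atm), above the separated molecules. The harmonic form at the other standard state gives a 33.5 kcal/mol barrier at ωB97M-V/def2-TZVP//B3LYP-D3(BJ)/def2-SVP in the gas phase, in free energy (harmonic, 1 M), above the separated molecules. With both choices made, the step stands at a 33.2 kcal/mol barrier at ωB97M-V/def2-TZVP//B3LYP-D3(BJ)/def2-SVP in the gas phase, in free energy (low modes after Grimme, 1 M), above the separated molecules.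

Now keep the geometries and swap the level. The barrier in electronic energy above the separated molecules in the gas phase, always with the saddle point and the minima on both sides as optimised at B3LYP-D3(BJ)/def2-SVP, comes to 14.0 kcal/mol at B3LYP-D3(BJ)/def2-SVP, 19.1 kcal/mol at M06-2X/6-311+G(d,p), 17.6 kcal/mol at PBE0-D3(BJ)/def2-TZVP, 19.2 kcal/mol at ωB97X-D/6-311+G(d,p) and 20.2 kcal/mol at ωB97M-V/def2-TZVP. Taking the levels one at a time, from B3LYP-D3(BJ)/def2-SVP to M06-2X/6-311+G(d,p)//B3LYP-D3(BJ)/def2-SVP the barrier, counted from the separated molecules, rises by 5.1 kcal/mol; both barriers are in electronic energy in the gas phase. Next, from B3LYP-D3(BJ)/def2-SVP to PBE0-D3(BJ)/def2-TZVP//B3LYP-D3(BJ)/def2-SVP the barrier, counted from the separated molecules, rises by 3.6 kcal/mol; both barriers are in electronic energy in the gas phase. Then, from B3LYP-D3(BJ)/def2-SVP to ωB97X-D/6-311+G(d,p)//B3LYP-D3(BJ)/def2-SVP the barrier, counted from the separated molecules, rises by 5.2 kcal/mol; both barriers are in electronic energy in the gas phase.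

Continuum solvent comes last. At B3LYP-D3(BJ)/def2-SVP, in electronic energy, a conductor-like polarizable continuum model of acetonitrile in place of the gas phase raises the barrier, counted from the separated molecules, by 1.5 kcal/mol. Staying with that solvent, at B3LYP-D3(BJ)/def2-SVP, in electronic energy, the SMD (solvation model based on density) continuum model of acetonitrile in place of the gas phase moves the barrier, counted from the separated molecules, by 0.5 kcal/mol: the two values count as about the same. Switching solvent, at B3LYP-D3(BJ)/def2-SVP, in electronic energy, a conductor-like polarizable continuum model of toluene in place of the gas phase moves the barrier, counted from the separated molecules, by 0.9 kcal/mol: the two values count as about the same. Finally, at B3LYP-D3(BJ)/def2-SVP, in electronic energy, the SMD (solvation model based on density) continuum model of toluene in place of the gas phase moves the barrier, counted from the separated molecules, by 0.1 kcal/mol: the two values count as about the same.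

Last, where the step leads. The step shows a reaction energy of -23.9 kcal/mol at B3LYP-D3(BJ)/def2-SVP in the gas phase, in electronic energy, between the minima at the two ends of the path. The path has a reaction energy of -29.2 kcal/mol at ωB97M-V/def2-TZVP//B3LYP-D3(BJ)/def2-SVP in the gas phase, in electronic energy, between the minima at the two ends of the path. The calculation adds a reaction energy of -32.7 kcal/mol at ωB97M-V/def2-TZVP//B3LYP-D3(BJ)/def2-SVP in the gas phase, in electronic energy, between the separate, relaxed molecules of the two sides. The blind forecast of -27.0 kcal/mol for the reaction energy in electronic energy between the separate, relaxed molecules of the two sides at ωB97M-V/def2-TZVP//B3LYP-D3(BJ)/def2-SVP in the gas phase proved 5.7 kcal/mol too high.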